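Student: Could you walk me through this reaction, from the drawn structures to its barrier?

Tutor: Gladly. Start with the reaction as drawn: `[H]/[N:2]=[NH+:1]\[N-:3]C.[H]/N=[CH:4]\[NH:5]C>>[H]/N=[CH:4]\[NH:2][NH:1][N:3](C)[NH:5]C`. On the left stand two molecules. One is a chain of three nitrogens. N1 sits in the middle and carries a hydrogen and the formal positive charge. N2 sits at one end, carries a hydrogen and is doubly bonded to N1. N3 sits at the other end and carries a methyl group and the formal negative charge. In the other molecule, C4 carries a hydrogen and two nitrogens: a doubly bonded one with its own hydrogen, and N5, which bears a hydrogen and a methyl group.

Now read the right side. The chain there runs C4, N2, N1, N3, N5, with four nitrogens in a row. N3 keeps its methyl group, and N5 keeps its hydrogen and its methyl group. Two bonds form and one breaks. N3-N5 forms. N2-C4 forms. N5-C4 breaks. N1-N2 drops to a single bond. At the transition state the reacting atoms N1, N2, N3, C4 and N5 form a ring of five atoms.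

Two conventions come next. For all the energies here, barriers are counted from the complex of the two partners; unless something else is named they are given in electronic energy, in the gas phase, at B3LYP-D3(BJ)/def2-SVP. For the bonds, the charges are IAO charges and the bond orders are of Wiberg's kind, in the IAO basis.

Take N3-N5, N2-C4 and N5-C4 on the climb: at 25% of the stretch of the path in which the bonds change the electronic energy at B3LYP-D3(BJ)/def2-SVP in the gas phase is 59.1 kcal/mol above the complex of the two partners, with N3-N5 at 2.08 Å (bond order 0.23), N2-C4 at 1.90 Å (0.40), N5-C4 at 1.47 Å (1.00). The path runs in one stage.

Where does the transition state lie? The transition state comes at 38% of the stretch of the path in which the bonds change.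

How high is it? The calculation gives a 66.0 kcal/mol barrier in electronic energy above the complex of the two partners at B3LYP-D3(BJ)/def2-SVP in the gas phase. Beside it stands a 63.9 kcal/mol barrier in electronic energy above the complex of the two partners at ωB97M-V/def2-TZVP//B3LYP-D3(BJ)/def2-SVP in the gas phase.

How far have the bond changes come at that saddle point? Judged by how far the bond changes have come, the transition state is central, and N2-C4 is further along than N5-C4 at the transition state.

Now return to the same three bonds, N3-N5, N2-C4 and N5-C4, at the close of the stretch: at 100% of the stretch of the path in which the bonds change the electronic energy at B3LYP-D3(BJ)/def2-SVP in the gas phase is 18.8 kcal/mol above the complex of the two partners, with N3-N5 at 1.40 Å (bond order 1.02), N2-C4 at 1.43 Å (1.05), N5-C4 at 2.33 Å (0.11).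

At 100% of that stretch the path is not yet at its end: the energy there lies 11.2 kcal/mol above the minimum at the product end of the path. The step as a whole comes out with a 7.6 kcal/mol reaction energy in electronic energy between the minima at the two ends of the path at B3LYP-D3(BJ)/def2-SVP in the gas phase.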